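One group is all that separates these two reactions: isopropyl in one alkene, `CC(C)C1=CCCC1`, and 2-pyridyl in the other, `C1=C(c2ccccn2)CCC1`. Each alkene is a five-membered ring with one substituent on its double bond. The partner is the same in both, `C#[N+][S-]`, a chain of carbon, nitrogen and sulfur with a positive nitrogen and a negative sulfur. The step, drawn here for the isopropyl case, is `[CH:7]#[N+:5][S-:2].CC(C)[C:3]1=[CH:9]CCC1>>CC(C)[C@@:3]12CCC[C@@H:9]1[S:2][N:5]=[CH:7]2`. The new bonds are C7-C3 and S2-C9, and C3-C9 drops to a single bond while N5-C7 drops from a triple to a double bond.

The varied group stands on C3, an atom that gains a bond in this step. The isopropyl group is joined to C3 through a saturated carbon, the 2-pyridyl group through a ring carbon that stands next to the ring nitrogen. C9, the neighbour of C3 across the double bond, gains the other new bond. What does the swap do to the barrier? Does it show up at C3, where the group sits, or at C9, one atom along?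

For the energies, what follows is electronic energy at ωB97M-V/def2-TZVP on geometries from B3LYP-D3(BJ)/def2-SVP in the gas phase wherever nothing else is named, with each barrier counted from the separated molecules. In the calculation, from the isopropyl member to the 2-pyridyl member the barrier in electronic energy above the separated molecules at ωB97M-V/def2-TZVP//B3LYP-D3(BJ)/def2-SVP in the gas phase goes down by 2.9 kcal/mol, from 9.1 kcal/mol to 6.2 kcal/mol. Beside that stands a second pair of numbers: the barrier in electronic energy above the separated molecules at B3LYP-D3(BJ)/def2-SVP in the gas phase for the 2-pyridyl member, 2.1 kcal/mol, is lower than that for the isopropyl member, 4.1 kcal/mol.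

Now the two transition states. For how far the bonds have come, the bond orders are of Wiberg's kind, in the IAO basis, at B3LYP-D3(BJ)/def2-SVP. The group sits on C3. The question begins at C7-C3 and then moves to S2-C9. The optimised structures have lengths of 2.21 Å for C7-C3 and 2.89 Å for S2-C9 at the transition state of the isopropyl member and lengths of 2.22 Å for C7-C3 and 2.76 Å for S2-C9 at the transition state of the 2-pyridyl member. How do the two members compare at C7-C3 and in the progress of both new bonds? The two members are about the same in the C7-C3 distance, the share of its change in bond order that C7-C3 has made and the share of its change in bond order that S2-C9 has made, all at the transition state. And the distance at S2-C9, one atom along from the group? S2-C9 at the transition state of the isopropyl member, 2.89 Å, is longer than that bond at the transition state of the 2-pyridyl member, 2.76 Å. Which new bond has come further in the 2-pyridyl member? C7-C3 and S2-C9 are about equally far along at the transition state of the 2-pyridyl member. Where on the path do these saddle points sit? The transition state is early in both members.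

Where does the step end? The reaction energy in electronic energy between the separate, relaxed molecules of the two sides at ωB97M-V/def2-TZVP//B3LYP-D3(BJ)/def2-SVP in the gas phase for the 2-pyridyl member, -52.8 kcal/mol, is higher than that for the isopropyl member, -54.5 kcal/mol.

What goes along with the barrier among the distances at the transition state?

In this pair the lower barrier in electronic energy above the separated molecules at ωB97M-V/def2-TZVP//B3LYP-D3(BJ)/def2-SVP in the gas phase goes with the shorter S2-C9 distance at the transition state.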